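Start with what you can read off the drawing: `C/[CH:2]=[CH:6]/[CH:1]=[CH2:4].O=C/[CH:8]=[CH:5]/C(F)(F)F>>C[C@H:2]1[CH:6]=[CH:1][CH2:4][C@@H:5](C(F)(F)F)[C@@H:8]1C=O`. The dienophile `O=C/[CH:8]=[CH:5]/C(F)(F)F` carries a formyl group on C8 and a trifluoromethyl group on C5. The diene `C/[CH:2]=[CH:6]/[CH:1]=[CH2:4]` has a methyl group on C2, while C4 is a bare methylene end. Two bonds form, C4-C5 and C2-C8. Meanwhile C1-C6 rises to a double bond, and C4-C1, C6-C2 and C5-C8 each drop to a single bond.

What do you change? Only the group on C2: the second member starts from `FC(F)(F)/[CH:2]=[CH:6]/[CH:1]=[CH2:4]`, with a trifluoromethyl group where the methyl group stood. That group sits on an atom that gains a bond, at one end of the new C2-C8.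

What should that do to the barrier? The forecaster reasoned that the dienophile was strongly electron-poor and that a more electron-rich diene would react faster. A methyl group on C2 would donate electron density into the diene and raise its highest occupied orbital. The forecaster thought a trifluoromethyl group would pull density out of the diene and make a mismatched pairing. The forecaster expected a second penalty as well, from repulsion between the trifluoromethyl group and the neighbouring formyl group. The forecaster concluded that the methyl member would have the lower barrier and that both penalties would widen the gap.

What follows is electronic energy at ωB97M-V/def2-TZVP on geometries from B3LYP-D3(BJ)/def2-SVP in the gas phase wherever nothing else is named, with each barrier counted from the separated molecules. Each member's transition state is the exo one; the endo paths are not compared here. Concerning the order of the two members, the blind forecast that the methyl member would have the lower barrier holds: the barrier in electronic energy above the separated molecules at ωB97M-V/def2-TZVP//B3LYP-D3(BJ)/def2-SVP in the gas phase for the trifluoromethyl member, 15.2 kcal/mol, is higher than that for the methyl member, 13.5 kcal/mol. The barrier in electronic energy above the separated molecules at ωB97M-V/def2-TZVP//B3LYP-D3(BJ)/def2-SVP in the gas phase of the trifluoromethyl member lies 1.7 kcal/mol above that of the methyl member. The blind forecast of 6.0 kcal/mol for the gap by which the methyl member would lie below the other, both barriers taken in electronic energy above the separated molecules at ωB97M-V/def2-TZVP//B3LYP-D3(BJ)/def2-SVP in the gas phase, came out 4.3 kcal/mol too large.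

Now go to each member's transition state. You changed the group on C2, and the new bond at that atom is C2-C8. By bond order is meant the Wiberg bond order in the IAO basis, by charge the IAO charge, at B3LYP-D3(BJ)/def2-SVP. What charge sits at the two ends of that bond? The charge on C2 at the transition state of the trifluoromethyl member, -0.18 e, is more negative than that at the transition state of the methyl member, -0.07 e. At the other end, the charge on C8 at the transition state of the trifluoromethyl member, -0.19 e, is more positive than that at the transition state of the methyl member, -0.22 e.

Now set the partner bond, C4-C5, beside it. How far has each of the two come? C4-C5 is further along than C2-C8 at the transition state of the methyl member, and C4-C5 is further along than C2-C8 at the transition state of the trifluoromethyl member. How evenly do they change? The synchronicity at the transition state of the methyl member, 0.65, is smaller than that at the transition state of the trifluoromethyl member, 0.73. The two members are about the same in the mean share of their change in bond order that the two forming bonds have made, the charge on C4 and the charge on C5, all at the transition state. And where on the path do you stand? The transition state is early in both members.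

Where does the step end? The reaction energy in electronic energy between the separate, relaxed molecules of the two sides at ωB97M-V/def2-TZVP//B3LYP-D3(BJ)/def2-SVP in the gas phase for the trifluoromethyl member, -48.6 kcal/mol, is lower than that for the methyl member, -47.0 kcal/mol.

How far does the effect hang on the level? The barrier in electronic energy above the separated molecules at B3LYP-D3(BJ)/def2-SVP in the gas phase for the trifluoromethyl member, 6.7 kcal/mol, is higher than that for the methyl member, 5.6 kcal/mol.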